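Start with the two molecules as drawn, the aryl azide `N#Cc1cccc([N:5]=[N+:9]=[N-:3])c1` and the alkene `C/[CH:2]=[CH:6]/CC#N`. What sits on the reacting atoms? In the azide, N5 carries an aryl ring with a cyano group on it, N9 stands in the middle with its formal positive charge, and the terminal N3 carries no group at all. In the alkene, C2 bears a methyl group and C6 bears a cyanomethyl group, with a methylene between the double bond and the cyano group.

How can these two partners meet? You have two azide ends and two alkene carbons, and that gives you two pairings. Path 1 joins N5 to C2 and N3 to C6: `N#Cc1cccc([N:5]=[N+:9]=[N-:3])c1.C/[CH:2]=[CH:6]/CC#N>>C[C@@H:2]1[N:5](c2cccc(C#N)c2)[N:9]=[N:3][C@H:6]1CC#N`. Path 2 joins N5 to C6 and N3 to C2: `N#Cc1cccc([N:5]=[N+:9]=[N-:3])c1.C/[CH:2]=[CH:6]/CC#N>>C[C@@H:2]1[N:3]=[N:9][N:5](c2cccc(C#N)c2)[C@H:6]1CC#N`. In each, two bonds form and a five-membered ring closes, while C2-C6 drops to a single bond and N5-N9 drops to a single bond. Now read the rings: in path 1 the methyl-bearing carbon stands next to the aryl-bearing nitrogen, and in path 2 the cyanomethyl-bearing carbon stands there.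

What would you guess from the drawing alone? The forecaster reasoned that the methyl group would push electron density onto C6. That should make C6 the slightly more nucleophilic carbon and C2 the slightly more electrophilic one. The forecaster argued that C6 would seek N3 if the empty orbital of the dipole led, and that N5 would seek C2 if the filled orbital led. Either orbital would then point to path 1. The forecaster also thought that the cyanomethyl group would get in the way of the aryl ring in path 2, while only the small methyl group would neighbour that ring in path 1. The forecaster expected that path 1 would have the lower barrier.

The setting, unless another is named: electronic energy, ωB97M-V/def2-TZVP//B3LYP-D3(BJ)/def2-SVP, the gas phase, with a barrier measured from the separated molecules. On the barriers, the blind forecast that path 1 would have the lower barrier does not hold: the barrier in electronic energy above the separated molecules at ωB97M-V/def2-TZVP//B3LYP-D3(BJ)/def2-SVP in the gas phase on path 1, 18.1 kcal/mol, and that on path 2, 19.1 kcal/mol, are about the same.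

What gap does that leave you with? The barrier in electronic energy above the separated molecules at ωB97M-V/def2-TZVP//B3LYP-D3(BJ)/def2-SVP in the gas phase of path 2 and that of path 1 lie 1.0 kcal/mol apart, which counts as about the same. Path 1 and path 2 lie too close to name a winner.

So go to the saddle points themselves, where the reacting atoms form a ring of five atoms on each path. Take the pairing of N5 with C2 and N3 with C6: N5-C2 at the transition state of path 1, 2.17 Å, is longer than N3-C6, 2.11 Å. Now the other pairing: N3-C2 at the transition state of path 2, 2.08 Å, is shorter than N5-C6, 2.18 Å.

How far have the bonds come at these points? You need a measure for that, and here bond orders are Wiberg bond orders in the IAO basis, at B3LYP-D3(BJ)/def2-SVP. With that measure, the transition state is early in both paths. Set the two saddle points side by side and the two paths are about the same in the mean share of their change in bond order that the two forming bonds have made and the synchronicity, all at the transition state.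

And the ring products on each side? The reaction energy in electronic energy between the separate, relaxed molecules of the two sides at ωB97M-V/def2-TZVP//B3LYP-D3(BJ)/def2-SVP in the gas phase on path 1, -32.1 kcal/mol, and that on path 2, -31.6 kcal/mol, are about the same.

What does the geometry method say of the two barriers? The barrier in electronic energy above the separated molecules at B3LYP-D3(BJ)/def2-SVP in the gas phase on path 1, 11.7 kcal/mol, and that on path 2, 12.6 kcal/mol, are about the same.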